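The methoxycarbonyloxy member: `COC(=O)O[C:5]1=[CH:4][C@H:8](c2ccccc2)[N:9]=[N:1][CH2:7]1>>COC(=O)O[C:5](/[CH:4]=[CH:8]/c1ccccc1)=[CH2:7].[N:9]#[N:1]`. The chloro member: `Cl[C:5]1=[CH:4][C@@H:8](c2ccccc2)[N:9]=[N:1][CH2:7]1>>Cl[C:5](/[CH:4]=[CH:8]/c1ccccc1)=[CH2:7].[N:9]#[N:1]`. The two reactions shown share their class: either one, taken from left to right as drawn, is a retro-Diels-Alder loss of dinitrogen from a 3,6-dihydropyridazine to a diene.

The group on C5 is what differs: the methoxycarbonyloxy member carries a methoxycarbonyloxy group there, bound through oxygen, and the chloro member carries a chlorine atom. On the left-hand side of each reaction stands one molecule, a six-membered ring with two neighbouring nitrogen atoms and a phenyl group. On the right-hand side stand two molecules: an open-chain diene and dinitrogen. Both reactions change the same bonds. C8-N9 breaks and C7-N1 breaks, so the ring is gone and the two nitrogen atoms stand as a molecule of their own. N1-N9 rises to a triple bond. C8-C4 rises to a double bond, C5-C7 rises to a double bond, and C4-C5 drops to a single bond. C7, a ring methylene on the left-hand side, is the methylene end of the diene on the right-hand side. On the left-hand side the group sits on C5, a ring carbon with C4 and C7 as its neighbours. That is an atom whose bonds change, and it stands next to C7, one of the two carbons bonded to nitrogen; C8, the other, is further off, beyond C4. On the right-hand side the group is on C5 again, the diene carbon that holds the C5-C7 double bond and the C4-C5 single bond.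

The structures of reactants and products were optimised once, in the gas phase, and both media use them; two reaction energies within 1.0 kcal/mol of each other are too close to call; otherwise the more negative one is named as the lower; for both members the reaction energy is taken between the separate, relaxed molecules of the two sides, right-hand side less left-hand side; the reaction energies compared are electronic ones, from the single level B3LYP-D3(BJ)/def2-SVP. Taken in the gas phase, the reaction energy is -36.3 kcal/mol in the methoxycarbonyloxy member's case and -37.7 kcal/mol in the chloro member's; the chloro member's reaction energy is the lower of the two, by 1.4 kcal/mol. In a conductor-like polarizable continuum model of acetonitrile, -33.6 kcal/mol is computed as the reaction energy of the methoxycarbonyloxy member, -35.6 kcal/mol as that of the chloro member; the difference comes to 2.0 kcal/mol, and the lower value belongs to the chloro member. On paper, the chloro member's reaction forwards and the methoxycarbonyloxy member's backwards add up to an exchange, whose energy is the chloro member's reaction energy less the methoxycarbonyloxy member's. Between the gas phase and the conductor-like model of acetonitrile the shifts in reaction energy are +2.7 kcal/mol for the methoxycarbonyloxy member, +2.1 kcal/mol for the chloro member; the difference between the two changes by 0.6 kcal/mol, from -1.4 kcal/mol to -2.0 kcal/mol. In this class, where 315 pairs of 253 reactions are counted, 0.4 kcal/mol is the median size of a difference's change, 3.2 kcal/mol that of a reaction energy's shift; in eight pairs out of ten the change is 0.8 kcal/mol or less; of 240 pairs with a lower member in the gas phase, that member is still the lower in the conductor-like model of acetonitrile in 221, the other one in 1, and the call is too close in 18; that count includes this pair. If the pair is a new one of this class, estimate the difference in the conductor-like model of acetonitrile by the one in the gas phase; eight times out of ten the two lie within 0.8 kcal/mol; of the 240 ranked pairs the ranking survives in 221; for a single reaction energy the median shift is 3.2 kcal/mol, two times the difference's 0.4 kcal/mol or more; the counts compare one setting with the other and give no verdict on the continuum model. This pair's own difference changes by 0.6 kcal/mol between the two settings, within the rule's 0.8 kcal/mol; and the chloro member keeps the lower reaction energy from the gas phase to the conductor-like model of acetonitrile.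

How often such an estimate holds was counted on some computed cases of the class; for further cases it may hold less often.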